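In `C[C:4]1(C)[CH2:6][O:2][C@H:9]1O>>C[C:4](C)=[CH:9]O.[O:2]=[CH2:6]`, C4 carries two methyl groups, C9 carries a hydroxyl group and one hydrogen, C6 is a methylene, and O2 is the ring oxygen between C6 and C9. This step is classed by the bonds that change in it: a carbon-carbon bond breaks, a carbon-oxygen bond breaks, a carbon-carbon single bond becomes a double bond and a carbon-oxygen single bond becomes a double bond; the other members are steps that start from one molecule, taken from two public data sets and computed anew, that share this pattern. The class takes in which changing bonds share an atom and leaves out all else in a structure; in size the members go up to 9 non-hydrogen atoms.

Note to self on the drawing: the reactant is a four-membered ring of three carbons and one oxygen. C4 is a quaternary carbon with four bonds to carbon, two of them to its methyl groups and two inside the ring, to C6 and C9. It stands right next to C9, the one stereocentre, which has a stereo mark in the reactant and none in the product. The ring runs C4, C6, O2, C9 and back to C4. Two bonds break, C4-C6 and C9-O2, and they are opposite sides of the ring, sharing no atom. One molecule gives two. The first product is an enol in which C4-C9 rises to a double bond, with C4 bearing the two methyl groups and C9 the hydroxyl group and its hydrogen. The second is formaldehyde, in which C6-O2 rises to a double bond. At the saddle point the reacting atoms form a ring of four atoms.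

Gas phase, electronic energies, barriers from the minimum at the reactant end of the path; the geometries come from B3LYP-D3(BJ)/def2-SVP. The barrier of this step: 58.6 kcal/mol at M06-2X/def2-TZVP; 57.8 kcal/mol at ωB97M-V/def2-TZVP; the move, -0.8 kcal/mol. In its class, 99 steps computed alike, the same change comes to -0.9 kcal/mol in the median and to between -1.5 kcal/mol and +0.7 kcal/mol in eight of ten: this step lies inside that span. A median move of -0.9 kcal/mol is less than the scatter around it: the allowance counts for more than the median; what carries over to a next step computed alike is the barrier at M06-2X/def2-TZVP plus the class's median, with an allowance of 1.6 kcal/mol, as an estimate of the barrier at ωB97M-V/def2-TZVP: of the steps counted, eight of ten or more bear that out. If nothing is added, this step's barrier at M06-2X/def2-TZVP is 0.8 kcal/mol off the one at ωB97M-V/def2-TZVP; adding the median gives 57.7 kcal/mol and leaves 0.1 kcal/mol: within the allowance. The 99 steps counted include this step.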